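On seeing `[N+](=O)(c1ccc(N[C@H](/[CH:7]=[C:4](/[O:2][CH2:3][CH:9]=[CH2:6])c2ccc(cc2)-c2ccccc2)C2CCCCC2)cc1)[O-]>>c1c([C:4]([C@@H:7]([CH2:6][CH:9]=[CH2:3])[C@H](C2CCCCC2)Nc2ccc(cc2)[N+](=O)[O-])=[O:2])ccc(-c2ccccc2)c1`, the forecaster thought at once of a single concerted shift. As drawn, the step is the Claisen rearrangement of an allyl enol ether.

Which atoms take part? In the reactant, C4 carries the biphenyl group and O2, and a double bond joins C4 to C7. O2 bears C3, C3 is bonded to C9, and C9 is double-bonded to the terminal carbon C6. C7 bears the carbon with the cyclohexyl ring and the amine nitrogen of the nitrophenyl group. In the product, C6-C7 is a new bond and C3-O2 is lost. C4-C7 turns into a single bond, and O2-C4 becomes double, which makes a ketone. C9-C3 rises to a double bond, and C6-C9 drops to a single bond.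

How high should the barrier be? The forecaster reasoned from the unsubstituted parent system. It thought that the biphenyl group on C4 would conjugate with the developing carbonyl and that this should lower the barrier. The forecaster judged that the substituted group on C7 would have a small net effect. The forecaster concluded that the barrier should sit below the parent's.

How long should the two changing bonds be at the saddle point? The forecaster expected bond breaking to run ahead of bond making in a somewhat dissociative structure. It reasoned that the aryl group at C4 would stretch C3-O2 a bit beyond the parent's value. It thought that C6-C7 should remain long since the substituted C7 would resist close approach.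

What does the calculation say? The neural network potential OrbMol v2 provided both geometries and energies. Numbers mean gas-phase electronic energy, measured from the starting minimum.

The reactant faces a 30.7 kcal/mol barrier. The blind guess of 27.0 kcal/mol for the barrier lay 3.7 kcal/mol too low. The path was followed from a single starting conformer.

The step as a whole carries a -16.0 kcal/mol reaction energy, between the two end minima.

How far have the bonds changed at the transition state? The Wiberg bond orders were computed with GFN2-xTB. Around C4 stand a bond order of 1.42 for C4-C7 at the saddle and a bond order of 1.36 for O2-C4. Within the allyl fragment stand a bond order of 1.37 for C9-C3 and a bond order of 1.54 for C6-C9.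

The bond that breaks comes next. It carries a bond order of 0.45 for C3-O2. Its two lengths are a C3-O2 distance of 1.43 Å at the reactant end and a C3-O2 distance of 1.89 Å at the transition state. The forecast of 2.00 Å for C3-O2 came out 0.11 Å too long.

The new bond remains. It carries a bond order of 0.34 for C6-C7. Its two lengths are a C6-C7 distance of 1.55 Å at the path's end and a C6-C7 distance of 2.21 Å in the transition structure. The guess of 2.35 Å for C6-C7 was 0.14 Å too long. The potential was built to copy ωB97M-V with def2-TZVPD. To match DFT on like steps, the energy of the saddle point was lowered by three tenths of a kcal/mol.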